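`c1ccc([C:4]2=[CH:7][CH:9]=[CH:8][C@H:1]2[SiH3:2])nc1>>c1ccc([C@@:4]2([SiH3:2])[CH:1]=[CH:8][CH:9]=[CH:7]2)nc1`

`CO[C:4]1=[CH:7][CH:9]=[CH:8][C@@H:1]1[SiH3:2]>>CO[C@@:4]1([SiH3:2])[CH:7]=[CH:9][CH:8]=[CH:1]1`

The two reactions drawn here belong to one class: read from left to right, each is a [1,5]-sigmatropic shift of a silyl group around a cyclopentadiene ring.

The single change between the two structures is the group on C4: the 2-pyridyl member carries a pyridine ring, bonded to C4 through the ring carbon next to its nitrogen, and the methoxy member carries a methoxy group, bonded to C4 through its oxygen. The rest of the two reactants is identical. Each reactant contains a five-membered carbon ring. Around it run C1, C4, C7, C9 and C8, with C4-C7 and C9-C8 drawn as double bonds. C1 is the saturated ring carbon; it bears a hydrogen and the silyl group, whose silicon is Si2. In both reactions Si2-C4 forms and Si2-C1 breaks in the same step. C4-C7 and C9-C8 each drop to a single bond, while C1-C8 and C7-C9 each rise to a double bond. The changed group thus sits directly on C4, the atom that gains the bond to silicon, and C4 is the ring neighbour of C1, the atom that loses it. In each product C4 is the saturated ring carbon, bearing both the silyl group and the group of its member, and C1 keeps its hydrogen.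

The zero of both barriers is the reactant at its lowest located minimum; both levels use one set of geometries, optimised at B3LYP-D3(BJ)/def2-SVP; electronic energy and the gas phase apply to every barrier here; a gap is called only where it is larger than 1.0 kcal/mol.

The barriers at B3LYP/def2-SVP are 18.9 kcal/mol for the 2-pyridyl member and 21.9 kcal/mol for the methoxy member: the 2-pyridyl member has the lower barrier, by 3.0 kcal/mol.

At B3LYP-D3(BJ)/def2-SVP one finds a barrier of 18.1 kcal/mol for the 2-pyridyl member and of 20.9 kcal/mol for the methoxy member; between the two lies a gap of 2.8 kcal/mol, the 2-pyridyl member being the lower.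

The 2-pyridyl member's barrier moves by -0.8 kcal/mol from B3LYP/def2-SVP to B3LYP-D3(BJ)/def2-SVP, the methoxy member's by -1.0 kcal/mol; taken as the methoxy member's barrier less the 2-pyridyl member's, the gap is +3.0 kcal/mol at B3LYP/def2-SVP and +2.8 kcal/mol at B3LYP-D3(BJ)/def2-SVP, a move of 0.2 kcal/mol.

For the 132 pairs counted in this class, which 107 reactions make up, a barrier's move has a median size of 0.8 kcal/mol, a gap's move one of 0.4 kcal/mol, and eight of ten gaps move by no more than 0.6 kcal/mol; the order that is called at B3LYP/def2-SVP, in 102 pairs, stands at B3LYP-D3(BJ)/def2-SVP in 94, is turned round in none and is too close to call in 8; the count takes in this pair too.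

When a further pair of the class is taken up, the gap at B3LYP/def2-SVP carries over to B3LYP-D3(BJ)/def2-SVP as it is, within 0.6 kcal/mol in eight cases of ten; against a gap's 0.4 kcal/mol, a barrier's own median move is 0.8 kcal/mol: twice as much or more; these numbers leave aside how near either level comes to the truth.

Here the gap moves by 0.2 kcal/mol, which is within the allowance of 0.6 kcal/mol; the pair's order holds: the 2-pyridyl member has the lower barrier at B3LYP/def2-SVP and at B3LYP-D3(BJ)/def2-SVP.

How often such an estimate holds was counted on some computed cases of the class; for further cases it may hold less often.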